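Student: When a paper quotes a barrier for this ring closure, how far does the number depend on the level at which it is evaluated?

Tutor: Let us start from the structures. The reactant `C[c:9]1[cH:7][c:4](C)[nH][c:3]1N` is a five-membered ring made of four carbons and one nitrogen that carries a hydrogen. C3 and C4 are the two ring carbons bonded to that nitrogen. C3 bears an amino group, C4 bears a methyl group. C9, next to C3, bears the other methyl group, and C7, between C9 and C4, carries only a hydrogen.

In the product `C[C:9]1=[CH:7][C:4]2(C)N[C:3]12N` there is a new bond across the ring, C3-C4. With the nitrogen still attached to both carbons, the drawing now holds a three-membered ring of C3, C4 and nitrogen, joined along one edge to a four-membered ring of C3, C4, C7 and C9. The only double bond left in the drawing lies between C9 and C7. At the saddle point the reacting atoms C3 and C4 form a ring of three atoms with the bridging nitrogen.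

The saddle point and the minima on both sides of it were optimised at B3LYP-D3(BJ)/def2-SVP; the two other levels are single points on those geometries. That leaves open questions. How high is the climb at the geometry's own level? What does each of the other two levels give, and by how much does each shift the number?

One convention comes before any energy: barriers are counted from the minimum at the reactant end of the path; unless something else is named they are given in electronic energy, in the gas phase, at B3LYP-D3(BJ)/def2-SVP.

For the closure of C3-C4 the calculation finds a barrier in electronic energy above the minimum at the reactant end of the path at B3LYP-D3(BJ)/def2-SVP in the gas phase that comes to 97.0 kcal/mol. Between the two ends of the path lies a reaction energy in electronic energy between the minima at the two ends of the path at B3LYP-D3(BJ)/def2-SVP in the gas phase that comes to 78.2 kcal/mol.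

Now take the next level. The single points yield a barrier in electronic energy above the minimum at the reactant end of the path at M06-2X/def2-TZVP//B3LYP-D3(BJ)/def2-SVP in the gas phase that comes to 96.7 kcal/mol. For the two ends they yield a reaction energy in electronic energy between the minima at the two ends of the path at M06-2X/def2-TZVP//B3LYP-D3(BJ)/def2-SVP in the gas phase that comes to 72.8 kcal/mol. As for the shift, going from B3LYP-D3(BJ)/def2-SVP to M06-2X/def2-TZVP//B3LYP-D3(BJ)/def2-SVP, in electronic energy in the gas phase, moves the barrier, counted from the minimum at the reactant end of the path, by 0.3 kcal/mol, which counts as about the same.

Then the third level. Here the same step has a barrier in electronic energy above the minimum at the reactant end of the path at ωB97M-V/def2-TZVP//B3LYP-D3(BJ)/def2-SVP in the gas phase that comes to 96.0 kcal/mol. With it comes a reaction energy in electronic energy between the minima at the two ends of the path at ωB97M-V/def2-TZVP//B3LYP-D3(BJ)/def2-SVP in the gas phase that comes to 71.5 kcal/mol. Set against the geometry's own level, going from B3LYP-D3(BJ)/def2-SVP to ωB97M-V/def2-TZVP//B3LYP-D3(BJ)/def2-SVP, in electronic energy in the gas phase, moves the barrier, counted from the minimum at the reactant end of the path, by 1.0 kcal/mol, which counts as about the same.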